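`C[Si:8]Cl.CC(C)[SiH:9](C)C`

Let me look at the drawing before anything else. Si8 carries one methyl group and one chlorine atom. That is all it carries: two substituents and no hydrogen. Si9, in the other partner, carries two methyl groups, an isopropyl group and H9. That makes four substituents. Here is the step as drawn: `C[Si:8]Cl.CC(C)[SiH:9](C)C>>CC(C)[Si:9](C)(C)[Si@H:8](C)Cl`.

I compare the two sides of the arrow. On the right, Si8 and Si9 are joined, and the former H9 stands on Si8. The methyl group and the chlorine atom stay on Si8. The two methyl groups and the isopropyl group stay on Si9. Now I count the changes. Si8-Si9 forms. Si8-H9 forms. Si9-H9 breaks. That makes two bonds formed and one broken. The step drawn here, read from left to right, is an insertion of a silylene into the Si-H bond of a hydrosilane. The silylene in this step bears a chlorine atom on its silicon.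

Next I fix the geometry. The saddle point and the minima on both sides were optimised at B3LYP-D3(BJ)/def2-SVP. The levels B3LYP-D3(BJ)/6-31G(d) and M06-2X/def2-TZVP are single points on those geometries. That leaves me with one saddle point and three levels.

Three things are open. How high is this saddle point over the separated molecules? How high is it over the complex of the two partners? And how far does each number differ from level to level?

I need energies now, and I need their convention. Energies are given in electronic energy at B3LYP-D3(BJ)/def2-SVP in the gas phase and a barrier is counted from the separated molecules, unless something else is named.

I take the shifts before the values. The first level to visit differs from the geometry's own in the basis set alone. In electronic energy in the gas phase, the change from B3LYP-D3(BJ)/def2-SVP to B3LYP-D3(BJ)/6-31G(d)//B3LYP-D3(BJ)/def2-SVP raises the barrier, counted from the separated molecules, by 1.2 kcal/mol. The second level differs in both parts of its name. In electronic energy in the gas phase, the change from B3LYP-D3(BJ)/def2-SVP to M06-2X/def2-TZVP//B3LYP-D3(BJ)/def2-SVP moves the barrier, counted from the separated molecules, by 0.7 kcal/mol: the two values count as about the same.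

Now the values, in the same order, with the geometry's own level at the head. The calculation finds a barrier of 0.1 kcal/mol above the separated molecules, in electronic energy at B3LYP-D3(BJ)/def2-SVP in the gas phase. And from the complex of the two partners? Counted from the complex of the two partners the barrier in electronic energy at B3LYP-D3(BJ)/def2-SVP in the gas phase is 13.0 kcal/mol higher than counted from the separated molecules. Keep basis-set superposition in mind: with a double-zeta basis, partners that sit close use each other's basis functions, so the complex and the saddle point both come out a few kcal/mol too low relative to the separated molecules. Written out on its own, that count comes to a barrier of 13.1 kcal/mol above the complex of the two partners, in electronic energy at B3LYP-D3(BJ)/def2-SVP in the gas phase.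

I move on to the single points with the changed basis set. This saddle point carries a barrier of 1.3 kcal/mol above the separated molecules, in electronic energy at B3LYP-D3(BJ)/6-31G(d)//B3LYP-D3(BJ)/def2-SVP in the gas phase. The second starting point gives a barrier of 12.9 kcal/mol above the complex of the two partners, in electronic energy at B3LYP-D3(BJ)/6-31G(d)//B3LYP-D3(BJ)/def2-SVP in the gas phase.

Then the single points with both parts of the name changed. Here I read a barrier of 0.8 kcal/mol above the separated molecules, in electronic energy at M06-2X/def2-TZVP//B3LYP-D3(BJ)/def2-SVP in the gas phase. From the second starting point I have a barrier of 9.4 kcal/mol above the complex of the two partners, in electronic energy at M06-2X/def2-TZVP//B3LYP-D3(BJ)/def2-SVP in the gas phase.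

One more question, on the two ends of the step. What separates the relaxed reactants from the relaxed product? For the geometry's own level I write down a reaction energy of -47.1 kcal/mol between the separate, relaxed molecules of the two sides, in electronic energy at B3LYP-D3(BJ)/def2-SVP in the gas phase. The changed basis set brings a reaction energy of -46.2 kcal/mol between the separate, relaxed molecules of the two sides, in electronic energy at B3LYP-D3(BJ)/6-31G(d)//B3LYP-D3(BJ)/def2-SVP in the gas phase. The third level closes the list with a reaction energy of -43.5 kcal/mol between the separate, relaxed molecules of the two sides, in electronic energy at M06-2X/def2-TZVP//B3LYP-D3(BJ)/def2-SVP in the gas phase.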